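A: How much does the barrier of this furan and aldehyde step change when I change the level of theory?

B: Start with the two molecules, `CO[c:2]1o[cH:9][cH:6][cH:3]1` and `Fc1ccc(C[CH:4]=[O:7])cc1`. In the first, a methoxy group sits on C2, and the ring oxygen stands between C2 and C9. C2, C3, C6, C9 and that oxygen make a ring of five atoms. C9 carries a hydrogen. In the second, C4 is double-bonded to O7 and carries a hydrogen and a methylene group, and that methylene leads on to a fluorinated benzene ring.

Now the whole step as drawn: `CO[c:2]1o[cH:9][cH:6][cH:3]1.Fc1ccc(C[CH:4]=[O:7])cc1>>CO[C@:2]12O[C@H:9]([CH:6]=[CH:3]1)[O:7][C@H:4]2Cc1ccc(F)cc1`. The step drawn here, read from left to right, is a hetero-Diels-Alder reaction of a diene with a heterodienophile. C2-C4 and C9-O7 are the two new bonds, so the aldehyde carbon joins the ring carbon that bears the methoxy group, and the aldehyde oxygen joins C9. C4-O7 drops to a single bond, C2-C3 and C6-C9 drop to single bonds, and C3-C6 rises to a double bond. At the saddle point the reacting atoms form a ring of six atoms, and its shape is exo.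

That saddle point and the minima on both sides were optimised at B3LYP-D3(BJ)/def2-SVP. Every other level here is a single point on those structures. So what does the barrier become at B3LYP-D3(BJ)/def2-TZVP, and what at ωB97M-V/def2-TZVP?

Energies are given in electronic energy at B3LYP-D3(BJ)/def2-SVP in the gas phase and a barrier is counted from the separated molecules, unless something else is named. Take the basis set first: in the calculation, going from B3LYP-D3(BJ)/def2-SVP to B3LYP-D3(BJ)/def2-TZVP//B3LYP-D3(BJ)/def2-SVP, in electronic energy in the gas phase, raises the barrier, counted from the separated molecules, by 4.8 kcal/mol. For the remaining level, the computed shift is this one: going from B3LYP-D3(BJ)/def2-SVP to ωB97M-V/def2-TZVP//B3LYP-D3(BJ)/def2-SVP, in electronic energy in the gas phase, raises the barrier, counted from the separated molecules, by 2.7 kcal/mol.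

Now the heights themselves, level by level: one set of structures, the saddle point and the minima on both sides as optimised at B3LYP-D3(BJ)/def2-SVP, gives a barrier in electronic energy above the separated molecules in the gas phase of 24.3 kcal/mol at B3LYP-D3(BJ)/def2-SVP, 29.1 kcal/mol at B3LYP-D3(BJ)/def2-TZVP and 27.0 kcal/mol at ωB97M-V/def2-TZVP.

What about the two ends of the step, the starting molecules and the product? The geometry's own level has a reaction energy of 1.0 kcal/mol between the separate, relaxed molecules of the two sides, in electronic energy at B3LYP-D3(BJ)/def2-SVP in the gas phase. Next comes a reaction energy of 6.7 kcal/mol between the separate, relaxed molecules of the two sides, in electronic energy at B3LYP-D3(BJ)/def2-TZVP//B3LYP-D3(BJ)/def2-SVP in the gas phase. The same structures then carry a reaction energy of -2.7 kcal/mol between the separate, relaxed molecules of the two sides, in electronic energy at ωB97M-V/def2-TZVP//B3LYP-D3(BJ)/def2-SVP in the gas phase.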